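The reactant `C[C:8](=[O:2])[N:9](C)[SiH2:5]C1CCC1` is an amide whose nitrogen N9 carries three groups: a methyl group, the carbonyl carbon C8 and the silicon atom Si5. C8 bears a second methyl group and the doubly bonded oxygen O2. Si5 bears two hydrogen atoms and a cyclobutyl group. The cyclobutyl group is a ring of four carbon atoms. The product `C/[C:8]([O:2][SiH2:5]C1CCC1)=[N:9]\C` is a silyl imidate, and neither side carries a formal charge. The step drawn here, read from left to right, is a 1,3-shift of a silyl group from nitrogen to oxygen. On the product side, Si5-O2 is the new bond, and Si5-N9 is lost. C8-O2 drops to a single bond, and N9-C8 rises to a double bond. O2, terminal in the reactant, now bridges C8 and Si5. N9, with three neighbours in the reactant, has two in the product: C8 and its methyl group. As drawn, the two methyl groups of the product stand on the same side of the new double bond, and O2 stands on the side opposite the methyl group of N9. The two molecules are isomers. The two levels differ in how the energy is computed, not in the structures: the geometries are those of B3LYP-D3(BJ)/def2-SVP; reaction energies are differences between the reactant and the product, each at its lowest located minimum; the energies are electronic, in the gas phase. The reaction energy of this step is 5.0 kcal/mol at B3LYP/def2-SVP, 5.7 kcal/mol at B3LYP-D3(BJ)/def2-SVP; that is a shift of +0.7 kcal/mol. In this class, with 201 steps counted, the shift has its median at +1.9 kcal/mol; +1.0 kcal/mol to +3.6 kcal/mol holds eight of ten; this step, not one of those counted, lies under that span. Given a further step of the class, its reaction energy at B3LYP/def2-SVP plus 1.9 kcal/mol stands for the one at B3LYP-D3(BJ)/def2-SVP; 1.7 kcal/mol is the margin, as far as that span reaches from the median; such a margin covers the move from one level to the other and says nothing of the error left at the second; the margin, 1.7 kcal/mol, is more than half of the median's 1.9 kcal/mol: the rule tells which way the reaction energy shifts rather than by how much. Applied to this step, the rule turns 5.0 kcal/mol into 6.9 kcal/mol (plus 1.9 kcal/mol), where B3LYP-D3(BJ)/def2-SVP gives 5.7 kcal/mol, a gap of 1.2 kcal/mol, inside the margin; taken over unchanged, the value at B3LYP/def2-SVP would lie 0.7 kcal/mol from the one at B3LYP-D3(BJ)/def2-SVP: closer than the rule's estimate; since the margin is the span's longer side, a step beyond the end nearer the median can still lie inside it.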